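Let us begin with what the forecaster could see: the structures, the bonds that change, the level and the medium, and no number of the calculation. We write the reaction on the board: `C[O:4][N:5]=O.[H]/N=[CH:1]\C>>C[OH:4].[H]/N=[C:1](\C)[N:5]=O`. Partner A is `[H]/N=[CH:1]\C`, which bears C1 and H1, and partner B is `C[O:4][N:5]=O`, which bears O4 and N5. Reading the drawing, we see that N5-C1 and O4-H1 form, while C1-H1 and O4-N5 break. H1 goes over from C1 to O4, and N5 ends up on C1 in place of H1. The reacting atoms C1, H1, O4 and N5 form a ring of four atoms at the transition state.

The forecaster pictured the hydrogen forced through a small angle in that ring, and it reasoned that this angle would be the main expense of the exchange. It guessed a figure for the barrier from neutral exchanges of this four-centred kind. It reasoned that O4-N5 would be weak enough to need only moderate stretching before breaking, and it expected N5-C1 to stay long at the transition state. It guessed a length for each of these two bonds. The forecaster concluded that the stretching of both bonds would make the transition state central.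

Now we go to the calculation, and we fix our terms. What follows is electronic energy at ωB97M-V/def2-TZVP on geometries from B3LYP-D3(BJ)/def2-SVP in the gas phase wherever nothing else is named, with each barrier counted from the separated molecules. The whole exchange carries a -2.2 kcal/mol reaction energy in electronic energy between the separate, relaxed molecules of the two sides at ωB97M-V/def2-TZVP//B3LYP-D3(BJ)/def2-SVP in the gas phase. How high is the climb? With the saddle point and the minima on both sides kept as optimised at B3LYP-D3(BJ)/def2-SVP, the barrier in electronic energy above the separated molecules in the gas phase comes to 43.7 kcal/mol at B3LYP-D3(BJ)/def2-SVP, 58.3 kcal/mol at M06-2X/def2-TZVP and 56.5 kcal/mol at ωB97M-V/def2-TZVP. The blind forecast of 47.0 kcal/mol for the barrier in electronic energy above the separated molecules at ωB97M-V/def2-TZVP//B3LYP-D3(BJ)/def2-SVP in the gas phase was 9.5 kcal/mol too low.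

Where does that cost sit? We can pull the transition state apart into its two partners. The electronic distortion energy of partner B at B3LYP-D3(BJ)/def2-SVP in the gas phase, 28.6 kcal/mol, is larger than that of partner A, 14.8 kcal/mol. The two partners, once distorted, meet with an electronic interaction energy of 0.4 kcal/mol between the two distorted partners at the transition state at B3LYP-D3(BJ)/def2-SVP in the gas phase.

Now the structure itself, one bond at a time. The optimised geometry has N5-C1 at 2.23 Å at the transition state, and the path ends with N5-C1 at 1.48 Å at the product end of the path. The blind forecast of 1.95 Å for N5-C1 at the transition state was 0.28 Å too short. We stay with N5 and look at the bond it gives up. The path opens with O4-N5 at 1.39 Å at the reactant end of the path, and the optimised geometry has O4-N5 at 2.00 Å at the transition state. The forecast of 1.75 Å for O4-N5 was 0.25 Å too short.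

Next we look at the hydrogen. Around H1 the structure has C1-H1 at 1.31 Å and O4-H1 at 1.29 Å. What moves as we cross the barrier? The structure carries a single imaginary frequency of 1494i cm-1. O4-H1 makes up 51% of the stretching of the four forming and breaking bonds in the imaginary mode, and C1-H1 makes up 49% of the stretching of the four forming and breaking bonds in the imaginary mode. Along the path C1-H1 and O4-H1 change together, and the path has a single stage.

What do the frontier orbitals offer? The gap from the HOMO of partner B to the LUMO of partner A at B3LYP-D3(BJ)/def2-SVP, 7.5 eV, is larger than the gap from the HOMO of partner A to the LUMO of partner B at B3LYP-D3(BJ)/def2-SVP, 5.0 eV. For charge and bond order we need our conventions: the bond orders are of Wiberg's kind, in the IAO basis and the charges are IAO charges, at B3LYP-D3(BJ)/def2-SVP. Across the two partners, partner A has given up 0.13 e of charge at the transition state, and partner B has taken up 0.13 e of charge at the transition state. We follow the oxygen along the path and see a charge of -0.26 e on O4 at the reactant end of the path, then a charge of -0.46 e on O4 at the transition state.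

How far has each bond come? N5-C1 stands at 27% of its change in bond order, and O4-H1 stands at 41% of its change in bond order. C1-H1 stands at 49% of its change in bond order, and O4-N5 stands at 60% of its change in bond order. On average the four forming and breaking bonds stand at 44% of their change in bond order. That leaves the overall look of the structure: the blind forecast that the transition state would be central holds: this is a central transition state.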